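What happens at the atoms of this boron adduct when it reacts?

In `C[Si](C)(C)C[C:8](C)=[O+:2][BH3-:4]>>C[Si](C)(C)C[C@@H:8](C)[O:2][BH2:4]`, the bond to be made is H4-C8 and the bond to be broken is B4-H4. As drawn, from left to right, this step is a hydride shift from boron to carbon in the Lewis adduct of a borane and a carbonyl compound. The reactant is a ketone whose oxygen O2 is joined to a borane: B4 carries three hydrogens, H4 among them, and a formal negative charge, while O2 carries the formal positive charge. The carbonyl carbon C8 holds a methyl group and a methylene group, and that methylene bears a trimethylsilyl group. In the product, an alkoxyborane, C8-O2 drops to a single bond and both formal charges are gone. B4 has two hydrogens. C8 has four different substituents, namely methyl, trimethylsilylmethyl, the former H4 and O2, and is drawn as a stereocentre of defined configuration.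

No structure was relaxed in a solvent model: each such model acts on the gas-phase geometries as they are; every barrier here is an electronic energy at B3LYP-D3(BJ)/def2-SVP; a barrier is counted from the reactant at its lowest located minimum. This step has a barrier of 17.6 kcal/mol in the gas phase and one of 18.6 kcal/mol in a conductor-like polarizable continuum model of toluene: a change of +1.0 kcal/mol. With 257 steps of this class counted, the shift of the barrier has +1.5 kcal/mol as its median and +1.1 kcal/mol to +1.9 kcal/mol as the span of eight in ten; this step belongs to those counted and lies below that span. Should a further step of the class come up, the barrier in the conductor-like model of toluene is estimated as the one in the gas phase plus 1.5 kcal/mol; the margin that goes with the estimate is 0.4 kcal/mol, the span's greatest distance from the median; that margin is on the change of medium alone. With this step's own numbers the rule reads 17.6 kcal/mol plus 1.5 kcal/mol, or 19.1 kcal/mol; the barrier computed in the conductor-like model of toluene is 18.6 kcal/mol; the two lie 0.5 kcal/mol apart, outside the margin; with nothing added the gap would be 1.0 kcal/mol.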